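`N#Cc1cccc([C:7]#[N+:3][O-:8])c1.CCO[C:6]#[CH:5]`

Five atoms make up the ring in which the bonds change: C7, N3 and O8 from one molecule, C5 and C6 from the other. The reaction as drawn is `N#Cc1cccc([C:7]#[N+:3][O-:8])c1.CCO[C:6]#[CH:5]>>CCO[c:6]1[o:8][n:3][c:7](-c2cccc(C#N)c2)[cH:5]1`. The step drawn here, read from left to right, is a 1,3-dipolar cycloaddition of a nitrile oxide to an alkyne.

Let me read the two partners the way I read any scheme. In `N#Cc1cccc([C:7]#[N+:3][O-:8])c1`, C7 carries the benzene ring with its cyano group and is drawn with a triple bond to N3; N3 has the formal plus charge and O8 the formal minus. In `CCO[C:6]#[CH:5]`, C5 and C6 are the two ends of a triple bond: C5 holds the hydrogen, C6 the ethoxy group.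

The drawn product, `CCO[c:6]1[o:8][n:3][c:7](-c2cccc(C#N)c2)[cH:5]1`, tells me which ends meet. Two bonds form, C7-C5 and O8-C6, and a five-membered ring closes, running O8, N3, C7, C5, C6 and back to O8. C6 keeps the ethoxy group and now has O8 as a neighbour, C7 keeps the benzene ring, and C5 keeps its hydrogen. The cyano group stands outside all of this and looks the same on both sides. C7-N3 and C5-C6, both triple as drawn on the left, end up as bonds of the new ring, and N3-O8 sits in that ring as well.

For the numbers from here on, unless something else is named, an energy here is an electronic energy at B3LYP-D3(BJ)/def2-SVP in the gas phase and a barrier is counted from the complex of the two partners. Bond orders are Wiberg bond orders in the IAO basis.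

Where along the way does the transition state lie? The transition state comes at 16% of the stretch of the path in which the bonds change. At that point, watch C7 and C5, then O8 and C6. 16% of the way along the stretch of the path in which the bonds change, the electronic energy at B3LYP-D3(BJ)/def2-SVP in the gas phase lies 14.0 kcal/mol above the complex of the two partners; C7-C5 measures 2.12 Å (bond order 0.30), O8-C6 measures 2.89 Å (0.11).

How high is the climb? The calculation has a 14.0 kcal/mol barrier in electronic energy above the complex of the two partners at B3LYP-D3(BJ)/def2-SVP in the gas phase. Beside it stands an 18.5 kcal/mol barrier in electronic energy above the complex of the two partners at ωB97M-V/def2-TZVP//B3LYP-D3(BJ)/def2-SVP in the gas phase.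

How far have the two new bonds come at the transition state? The two forming bonds have made 17% of their change in bond order at the transition state, on average: by that measure (under 40% early, over 60% late) it is early; where it lies on the way, in per cent of the stretch, is another measure.

Do C7-C5 and O8-C6 change together or one after the other? Along the path C7-C5 changes before O8-C6. Each bond has its own mark on the stretch: C7-C5 is half changed at 29% of the stretch of the path in which the bonds change, and O8-C6 is half changed at 68% of that stretch.

Now back to O8 and C6, with C7 and C5 beside them. 97% of the way along the stretch of the path in which the bonds change, the electronic energy at B3LYP-D3(BJ)/def2-SVP in the gas phase lies 72.5 kcal/mol below the complex of the two partners; C7-C5 measures 1.44 Å (bond order 1.19), O8-C6 measures 1.49 Å (1.00).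

At 97% of that stretch the path is not yet at its end: the energy there lies 11.7 kcal/mol above the minimum at the product end of the path. The calculation gives a reaction energy of -84.2 kcal/mol in electronic energy between the minima at the two ends of the path at B3LYP-D3(BJ)/def2-SVP in the gas phase.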